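In `O[CH:5]=[O:6].C/[N:7]=[CH:3]/N>>C[N:7]1[CH:5](O)[O:6][CH:3]1N` the groups on the reacting atoms can be read off the drawing: a hydroxyl group and a hydrogen on C5, a methyl group on N7, and an amino group and a hydrogen on C3. This step is classed by the bonds that change in it: a carbon-nitrogen bond forms, a carbon-oxygen bond forms, a carbon-nitrogen double bond becomes a single bond and a carbon-oxygen double bond becomes a single bond; the other members are steps that start from two molecules, taken from a public data set and computed anew, that share this pattern. Membership goes by the changing bonds and by which of them share an atom, not by what else the molecules bear; the largest member has 9 non-hydrogen atoms. One molecule, `[O:6]=[CH:5]O`, is formic acid, with C5 and O6 joined by its carbon-oxygen double bond. The other, `C/[N:7]=[CH:3]/N`, is a formamidine: N7 and C3 are joined by a carbon-nitrogen double bond, and the nitrogen of the amino group is attached to C3 by a single bond. Two bonds form between the molecules: N7-C5 forms from the imine nitrogen to the acid carbon, and C3-O6 forms from the carbonyl oxygen to the amidine carbon. In the same step C5-O6 drops to a single bond and C3-N7 drops to a single bond. The product holds a new four-membered ring with its nitrogen and oxygen at opposite corners. In it C5 bears the hydroxyl group and a hydrogen, C3 bears the amino group and a hydrogen, and N7 bears the methyl group and both ring carbons. Geometries from B3LYP-D3(BJ)/def2-SVP; on them electronic energies in the gas phase, barriers from the separated molecules. This step's barrier is 38.4 kcal/mol at B3LYP-D3(BJ)/def2-SVP and 38.8 kcal/mol at ωB97M-V/def2-TZVP: it moves by +0.4 kcal/mol. For that change the class's median is +1.0 kcal/mol over 88 steps computed alike; eight of ten lie between -0.4 kcal/mol and +2.4 kcal/mol; this step lies inside that span. The class moves by +1.0 kcal/mol in the median, by less than its allowance; on a single step the median may help or not; the barrier at ωB97M-V/def2-TZVP of a next step computed alike is estimated by its barrier at B3LYP-D3(BJ)/def2-SVP with the class's median added, give or take 1.4 kcal/mol: eight of ten or more of the counted steps lay inside. Taken as it is, this step's barrier at B3LYP-D3(BJ)/def2-SVP misses the one at ωB97M-V/def2-TZVP by 0.4 kcal/mol; the sum with the median, 39.4 kcal/mol, is 0.6 kcal/mol off, within the allowance; here the barrier at B3LYP-D3(BJ)/def2-SVP taken as it is lies nearer than the sum. The 88 steps counted include this step.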